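`COC(=O)C[N+:1](=[CH2:9])[O-:7].CCOC[C:4]#[CH:8]`

Five reacting atoms form the ring at the saddle point, C9, N1, O7, C4 and C8, in this step: `COC(=O)C[N+:1](=[CH2:9])[O-:7].CCOC[C:4]#[CH:8]>>CCOC[C:4]1=[CH:8][CH2:9][N:1](CC(=O)OC)[O:7]1`. The step drawn here, read from left to right, is a 1,3-dipolar cycloaddition of a nitrone to an alkyne.

On the left, C9 is a methylene end double-bonded to N1. N1 carries the formal plus charge, O7 with the formal minus charge, and the methylene arm that leads to the ester group. In the other molecule C4 and C8 share a triple bond; C8 is the terminal carbon with its hydrogen, and C4 bears the ethoxymethyl chain. Two bonds form, C9-C8 and O7-C4. C9-N1 drops to a single bond. C8-C4 is drawn triple on the left and double on the right.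

The saddle point and the minima on both sides were optimised at B3LYP-D3(BJ)/def2-SVP in gas phase; every other level here is a single point on those geometries. Open for me: how high is the barrier at the geometry's own level, what does each of the other levels do to it, and how far does the product lie from the separate molecules at each one? The level is B3LYP-D3(BJ)/def2-SVP in the gas phase, the energies are given in electronic energy and a barrier is counted from the separated molecules, unless something else is named.

I take the levels by name, one functional name after another and one basis set after another, shifts first. On the first single point, set against B3LYP-D3(BJ)/def2-SVP, B3LYP/6-31G(d)//B3LYP-D3(BJ)/def2-SVP raises the barrier, counted from the separated molecules, by 8.9 kcal/mol; both barriers are in electronic energy in the gas phase. With the basis set kept and the functional name swapped, set against B3LYP-D3(BJ)/def2-SVP, M06-2X/6-31G(d)//B3LYP-D3(BJ)/def2-SVP raises the barrier, counted from the separated molecules, by 1.9 kcal/mol; both barriers are in electronic energy in the gas phase. For the second basis set on that name, set against B3LYP-D3(BJ)/def2-SVP, M06-2X/6-311+G(d,p)//B3LYP-D3(BJ)/def2-SVP raises the barrier, counted from the separated molecules, by 5.9 kcal/mol; both barriers are in electronic energy in the gas phase. And for the third, set against B3LYP-D3(BJ)/def2-SVP, M06-2X/def2-TZVP//B3LYP-D3(BJ)/def2-SVP raises the barrier, counted from the separated molecules, by 7.9 kcal/mol; both barriers are in electronic energy in the gas phase. For the third functional name, set against B3LYP-D3(BJ)/def2-SVP, ωB97M-V/def2-TZVP//B3LYP-D3(BJ)/def2-SVP raises the barrier, counted from the separated molecules, by 7.2 kcal/mol; both barriers are in electronic energy in the gas phase.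

Now the barriers themselves, in that order, beginning from the geometry's own level. The reference is a 3.0 kcal/mol barrier at B3LYP-D3(BJ)/def2-SVP in the gas phase, in electronic energy, above the separated molecules. The first single point has an 11.9 kcal/mol barrier at B3LYP/6-31G(d)//B3LYP-D3(BJ)/def2-SVP in the gas phase, in electronic energy, above the separated molecules. Next comes a 4.9 kcal/mol barrier at M06-2X/6-31G(d)//B3LYP-D3(BJ)/def2-SVP in the gas phase, in electronic energy, above the separated molecules. Then the calculation has an 8.9 kcal/mol barrier at M06-2X/6-311+G(d,p)//B3LYP-D3(BJ)/def2-SVP in the gas phase, in electronic energy, above the separated molecules. The next entry is a 10.9 kcal/mol barrier at M06-2X/def2-TZVP//B3LYP-D3(BJ)/def2-SVP in the gas phase, in electronic energy, above the separated molecules. Closing the row is a 10.2 kcal/mol barrier at ωB97M-V/def2-TZVP//B3LYP-D3(BJ)/def2-SVP in the gas phase, in electronic energy, above the separated molecules.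

Same levels and same order for the two ends of the step, product against starting molecules. The reference here is a reaction energy of -56.0 kcal/mol at B3LYP-D3(BJ)/def2-SVP in the gas phase, in electronic energy, between the separate, relaxed molecules of the two sides. The first single point has a reaction energy of -50.2 kcal/mol at B3LYP/6-31G(d)//B3LYP-D3(BJ)/def2-SVP in the gas phase, in electronic energy, between the separate, relaxed molecules of the two sides. Next comes a reaction energy of -61.9 kcal/mol at M06-2X/6-31G(d)//B3LYP-D3(BJ)/def2-SVP in the gas phase, in electronic energy, between the separate, relaxed molecules of the two sides. Then the calculation has a reaction energy of -53.9 kcal/mol at M06-2X/6-311+G(d,p)//B3LYP-D3(BJ)/def2-SVP in the gas phase, in electronic energy, between the separate, relaxed molecules of the two sides. The next entry is a reaction energy of -52.6 kcal/mol at M06-2X/def2-TZVP//B3LYP-D3(BJ)/def2-SVP in the gas phase, in electronic energy, between the separate, relaxed molecules of the two sides. Closing the row is a reaction energy of -55.1 kcal/mol at ωB97M-V/def2-TZVP//B3LYP-D3(BJ)/def2-SVP in the gas phase, in electronic energy, between the separate, relaxed molecules of the two sides.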